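In `C[N-:5][N+:9]#[C:8]C(F)(F)F.c1coc(C[C:2]#[CH:6])n1>>C[n:5]1[n:9][c:8](C(F)(F)F)[c:2](Cc2ncco2)[cH:6]1`, a trifluoromethyl group sits on C8 and a methyl group on N5 in the one reactant, a methylene group on C2 and a hydrogen on C6 in the other. The step drawn here, read from left to right, is a 1,3-dipolar cycloaddition of a nitrile imine to an alkyne.

The nitrile imine is an open chain of N5, N9 and C8, with N9 in the middle. N5 bears a formal negative charge and N9 a formal positive charge, and N9 is joined to C8 by a triple bond as drawn. The alkyne is terminal, with C2 joined to C6 by a triple bond. Its methylene group links C2 to an oxazole ring, at the ring carbon that lies between the oxygen and the nitrogen. Two bonds form, C8-C2 and N5-C6. The carbon with the trifluoromethyl group bonds to the alkyne carbon with the methylene group, and the nitrogen with the methyl group bonds to the alkyne carbon with the hydrogen. C8-N9 and C2-C6, each drawn triple on the left of the arrow, are ring bonds on the right of it. The product is drawn with no formal charge, and its new ring of five atoms runs N5, N9, C8, C2, C6 and back to N5.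

The barriers told here are electronic energies, all at B3LYP-D3(BJ)/def2-SVP; every barrier is taken from the separated molecules; the structures are the gas-phase ones throughout, and a solvent model is laid on them in single-point calculations. The barrier of this step is 3.5 kcal/mol in the gas phase, 5.6 kcal/mol in a conductor-like polarizable continuum model of acetonitrile: the change of medium shifts the barrier by +2.1 kcal/mol. Across the 341 steps counted in this class, the shift of the barrier has +2.1 kcal/mol as its median and +1.3 kcal/mol to +3.1 kcal/mol as the span of eight in ten; this step, itself counted, lies within that span. With a further step of the class in view, the barrier in the conductor-like model of acetonitrile is estimated as the one in the gas phase plus 2.1 kcal/mol, plus or minus 1.0 kcal/mol, the span's greatest distance from the median; such a margin leaves the continuum model's own error aside. Put to this step, the rule gives 3.5 kcal/mol plus 2.1 kcal/mol, or 5.6 kcal/mol: to the tenth the barrier computed in the conductor-like model of acetonitrile; the barrier in the gas phase, left as it is, lies 2.1 kcal/mol from the value computed in the conductor-like model of acetonitrile.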